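What do the drawn structures alone tell us? The reactant is `N[C:1](=O)[O:9][C:2]1(O)C[O:4]1`, the product `N[C:1](=O)[O:4]C[C:2](O)=[O:9]`. C1 is a carbonyl carbon that carries an amino group and is joined through O9 to C2. C2 is a member of a three-membered ring, along with a methylene group and O4, and it also carries a hydroxyl group. In the product C1 sits on O4, the three-membered ring is gone, and C2 has become the carbon of a carboxylic acid group. The list of changes can be read off directly. C1-O4 forms. C1-O9 breaks. C2-O4 breaks. C2-O9 rises to a double bond. The four reacting atoms C1, O9, C2 and O4 close a ring of four atoms at the transition state.

What would one expect without any number? The forecaster reasoned that a lone pair of O4 attacks C1 to open the sequence. It reasoned that C1 then turns tetrahedral and that its bond to O9 loosens in response. The forecaster pictured the growing charge on O9 pushing into C2 and expelling O4, so that both ruptures should come as a collapse behind the saddle point. The path was therefore expected to show two stages through its one transition state. The forecaster judged the four-membered geometry costly, but it thought that ring opening and the push from O9 would ease the cost. The transition state should on this reasoning sit centrally along the path.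

To test any of this, two conventions have to be fixed. For the energies, what follows is electronic energy at B3LYP-D3(BJ)/def2-SVP in the gas phase wherever nothing else is named, with each barrier counted from the minimum at the reactant end of the path. For the bonds, by bond order is meant the Wiberg bond order in the IAO basis.

Where do the atoms stand at the start of the stretch, and what has already been paid there? The calculation gives this answer: 1% into the stretch of the path in which the bonds change, the electronic energy at B3LYP-D3(BJ)/def2-SVP in the gas phase stands at 12.7 kcal/mol above the minimum at the reactant end of the path; C1-O4 is 2.50 Å long (bond order 0.01), C1-O9 is 1.40 Å long (0.89), C2-O4 is 1.40 Å long (0.91).

Which of the three bonds goes next? On the ring bond against the new bond, along the path C2-O4 changes before C1-O4. The forecaster's guess that O4 would attack C1 before the ring opened does not hold. On the two bonds at C1: the blind forecast that C1-O4 would change before C1-O9 along the path has the bond orders leaning against it: those given below for the product side put C1-O9 ahead, though not by enough on every measure for a firm call.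

How high is the top? For the climb the calculation gives a barrier of 39.6 kcal/mol in electronic energy above the minimum at the reactant end of the path at B3LYP-D3(BJ)/def2-SVP in the gas phase. A second functional on the same geometries gives a barrier of 42.4 kcal/mol in electronic energy above the minimum at the reactant end of the path at ωB97M-V/def2-TZVP//B3LYP-D3(BJ)/def2-SVP in the gas phase. On the height, the blind forecast of 31.0 kcal/mol for the barrier in electronic energy above the minimum at the reactant end of the path at B3LYP-D3(BJ)/def2-SVP in the gas phase came out 8.6 kcal/mol too low.

Where on the path does that top sit? According to the calculation, the transition state lies at 50% of the stretch of the path in which the bonds change. On its position: the blind forecast that the transition state would be central holds: judged by how far the bond changes have come, the transition state is central.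

What is left to do beyond the top? The thing to look at is the state of the three bonds around O4 and C1 on the product side, where 74% into the stretch of the path in which the bonds change, the electronic energy at B3LYP-D3(BJ)/def2-SVP in the gas phase stands at 25.9 kcal/mol above the minimum at the reactant end of the path; C1-O4 is 1.81 Å long (bond order 0.55), C1-O9 is 1.87 Å long (0.27), C2-O4 is 2.19 Å long (0.07).

Does the path divide into separate parts? On its shape, the blind forecast that the path would run in two stages does not hold: the path runs in one stage.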